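Look at the two reactants with me. The forecaster pictured one ring of four reacting atoms in which the small imine inserts into a carbon-carbon single bond. That was its first thought, and the rest of its reasoning would hang on it.

Let me put the structures in front of you. The imine is `[NH:4]=[CH2:6]`, and its partner is `[H]/N=[C:5](\NO)[C:8](C)=O`. The product is `[H]/N=[C:5](\NO)[CH2:6][NH:4][C:8](C)=O`. What has to change between these pictures? C6-C5 forms, N4-C8 forms, and C8-C5 breaks. The four atoms N4, C6, C5 and C8 make up the ring at the saddle point.

How did the forecaster go on? The forecaster reasoned that the two nitrogen atoms beside C5 could feed electron density into that carbon as its bond to the acetyl carbon loosens. It reasoned that C5 would then act as a carbon nucleophile toward C6. The forecaster thought that the carbonyl carbon C8 would be a good electrophile for N4, and that the carbonyl oxygen would take up negative charge. Even so, the forecaster judged that a four-membered ring with poorly aligned atoms should be costly, and that giving up a whole carbon-carbon single bond and the imine double bond should add to the cost. A high barrier was what it expected. The forecaster argued that the new amide bond and the new carbon-carbon bond should make the step exothermic, and that this should pull the saddle point toward the reactants. It reasoned that the bond breaking going on alongside would hold the balance, so its guess was a central transition state. For C6-C5 and C8-C5 the forecaster expected two stretched distances, with the forming bond expected to be the longer one.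

Now to the geometry. The calculation gives 2.29 Å for C6-C5 and 1.62 Å for N4-C8 and 2.07 Å for C8-C5 at the transition state.

How far has each bond come? A word on definitions is needed here: charges are IAO charges and bond orders are Wiberg bond orders in the IAO basis, at B3LYP-D3(BJ)/def2-SVP on the data set's geometries. On that footing the calculation gives a bond order of 0.22 for C6-C5 at the transition state, a bond order of 0.71 for N4-C8 and a bond order of 0.41 for C8-C5. Expressed as shares of the change, C6-C5 has made 24% of its change in bond order, and N4-C8 has made 61% of its change in bond order. For the breaking bond, C8-C5 has made 56% of its change in bond order. Comparing the two forming bonds, at the transition state, N4-C8 is further along than C6-C5. Over the ring as a whole, the three forming and breaking bonds have made 47% of their change in bond order on average at the transition state.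

And how high is the saddle point? You need the convention before any energy: unless something else is named, an energy here is an electronic energy at B3LYP-D3/TZVP in the gas phase, and a barrier is counted from the separate reactants, each as the data set optimised it on its own. The energies are the RGD1 data set's own, at B3LYP-D3/TZVP; the set assigned the saddle point to this reaction with a trained classifier and reports no path followed from it at a DFT level; bond orders and charges are ours, at B3LYP-D3(BJ)/def2-SVP on the data set's geometries. The calculation gives a barrier of 55.5 kcal/mol in electronic energy at B3LYP-D3/TZVP in the gas phase (above the separate reactants, each as the data set optimised it on its own). For the two sides it gives a reaction energy of -39.6 kcal/mol in electronic energy at B3LYP-D3/TZVP in the gas phase (between the molecules of the two sides, each as the data set optimised it on its own). For the way back it gives a reverse barrier of 95.1 kcal/mol in electronic energy at B3LYP-D3/TZVP in the gas phase (above the product as the data set optimised it on its own).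

That leaves the guesses, one at a time. On the height: the blind forecast of 40.0 kcal/mol for the barrier in electronic energy at B3LYP-D3/TZVP in the gas phase (above the separate reactants, each as the data set optimised it on its own) came out 15.5 kcal/mol too low. On the look of the saddle point: the blind forecast that the transition state would be central holds: this is a central transition state. On the forming carbon-carbon bond: the blind forecast of 2.15 Å for C6-C5 at the transition state came out 0.14 Å too short, which counts as a hit. On the breaking carbon-carbon bond: the forecast of 1.95 Å for C8-C5 came out 0.12 Å too short, which counts as a hit.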